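Student: What changes in this step, and what happens to its barrier between two kinds of calculation?

Tutor: Start with the groups that sit on and next to the reacting atoms in the reaction as drawn: `O=c1o[cH:7][cH:9][cH:4][c:6]1C(F)(F)F.C[C:5]#[C:1]C=O>>C[C:5]1=[C:1](C=O)[C@@:6]2(C(F)(F)F)C(=O)O[C@@H:7]1[CH:9]=[CH:4]2`. As drawn, from left to right, this step is a Diels-Alder reaction of a 2-pyrone with an alkyne. The pyrone is a six-membered ring of five carbons and one oxygen. C6 carries the trifluoromethyl group and stands next to the ring's carbonyl carbon. C7, the other reacting atom of this ring, carries one hydrogen and is bonded to the ring oxygen. Between these two lie C4 and C9, each with one hydrogen; C4 is bonded to C6, and C9 to C7. The alkyne is a chain of four carbons. C5 carries the methyl group, C1 carries the aldehyde group, and a triple bond joins them. Now pair the atoms. C1, the alkyne carbon with the aldehyde group, meets C6, and the C6-C1 bond forms. C5, the alkyne carbon with the methyl group, meets C7, and the C7-C5 bond forms. Two bonds form, and the drawn structures show none breaking. Inside the pyrone ring, C4-C9 rises to a double bond, while C6-C4 and C9-C7 each drop to a single bond. The C1-C5 triple bond becomes a double bond. The product has a new six-membered ring of six carbons, bridged between C6 and C7 by the carbonyl carbon and the ring oxygen. C6 now holds four carbon neighbours, among them the trifluoromethyl carbon, and C7 holds its hydrogen and the ring oxygen. C1 and C5, joined by a double bond, keep the aldehyde and methyl groups. The geometries come from B3LYP-D3(BJ)/def2-SVP; the barriers, electronic energies in the gas phase, count from the separated molecules. From M06-2X/def2-TZVP to ωB97M-V/def2-TZVP this step's barrier goes from 24.9 kcal/mol to 24.2 kcal/mol: by -0.7 kcal/mol. Its class, 30 steps computed alike, has a median of -0.6 kcal/mol for that change, with eight of ten from -1.0 kcal/mol to -0.2 kcal/mol: this step lies inside that span. The barrier at M06-2X/def2-TZVP with the class's median added came within 0.4 kcal/mol of the barrier at ωB97M-V/def2-TZVP in eight of ten or more of these steps: allow for as much on a next step of the class. For this step too the sum came within the allowance: 24.3 kcal/mol, 0.1 kcal/mol from its barrier at ωB97M-V/def2-TZVP; without the median added the miss is 0.7 kcal/mol; this step is itself among the 30 steps counted.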